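`COC(=O)[C:7]1=[CH:4][C@H:2]2C[C@@H](c3cccs3)[C@@H:5]1[O:1][C:9]2=O`

How does this bridged lactone come apart, and what barrier belongs to that step?

Start with the two bonds that have to break, C2-C9 and C5-O1, and read them off the reaction as drawn: `COC(=O)[C:7]1=[CH:4][C@H:2]2C[C@@H](c3cccs3)[C@@H:5]1[O:1][C:9]2=O>>COC(=O)[C:7]1=[CH:5][C@H](c2cccs2)C[CH:2]=[CH:4]1.O=[C:9]=[O:1]`. The step drawn here, read from left to right, is a retro-Diels-Alder loss of carbon dioxide from the bicyclic adduct of a 2-pyrone and an alkene.

The reactant has a bicyclic skeleton with C2 and C5 as its bridgeheads, and three bridges of two atoms each join them. The first bridge is C4 and C7, linked by a double bond. The second is a methylene group on C2 and a methine carbon on C5. The third is the lactone link: C9 is a carbonyl carbon bonded to C2, and O1 joins C9 to C5. C2, C4 and C5 each bear one hydrogen, and C7 bears the methyl ester group. The methine carbon bears a thiophene ring, attached through the ring carbon beside sulfur.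

C9 and O1 leave with the carbonyl oxygen as carbon dioxide, in which O1-C9 rises to a double bond. The six-membered carbocycle of the reactant becomes a cyclohexadiene. In it, C2-C4 rises to a double bond, C7-C5 rises to a double bond, and C4-C7 drops to a single bond between them. C2 now bears only its hydrogen and its two ring neighbours, and C5 has exchanged its oxygen for the new double bond to C7.

Barriers from the reactant at its lowest located minimum, in electronic energy, in the gas phase, on geometries optimised at B3LYP-D3(BJ)/def2-SVP. From B3LYP-D3(BJ)/def2-SVP to ωB97M-V/def2-TZVP this step's barrier goes from 33.1 kcal/mol to 39.4 kcal/mol: by +6.3 kcal/mol. Over 244 steps of the class, computed alike, that change has a median of +6.9 kcal/mol; its middle eight tenths run from +6.3 kcal/mol to +7.3 kcal/mol: this step lies at the lower edge of that span. Take the barrier at B3LYP-D3(BJ)/def2-SVP of a next step computed alike and add the median of its class; the barrier at ωB97M-V/def2-TZVP should lie within 0.6 kcal/mol of that: the sum lay that near in eight of ten or more of the steps counted. With nothing added this step's barriers at B3LYP-D3(BJ)/def2-SVP and at ωB97M-V/def2-TZVP lie 6.3 kcal/mol apart; adding the median gives 40.0 kcal/mol and leaves 0.6 kcal/mol: within the allowance. This step belongs to the 244 steps counted.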